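`[H]/N=[C:2](N)\[C:9](=N/[H])[NH:8][C:3](C)=O`

Start with the bonds to be made and broken among C2, C3, N8 and C9 in this reaction: `[H]/N=[C:2](N)\[C:9](=N/[H])[NH:8][C:3](C)=O>>[H]/N=[C:2](/N)[C:3](C)=O.N=[C:9]=[NH:8]`. The class of this step gathers steps that start from one molecule, drawn from two public data sets and recomputed alike, in each of which, as here, a carbon-carbon bond forms, a carbon-carbon bond breaks, a carbon-nitrogen bond breaks and a carbon-nitrogen single bond becomes a double bond. Of a structure only the changing bonds, and which of them have an atom in common, decide on membership; 10 non-hydrogen atoms is the largest member's size. What is the reactant? It is an open chain in which two neighbouring carbons, C2 and C9, are joined by a single bond. Each of them carries an imine nitrogen with its hydrogen. C2 also bears an amino group. C9 also bears N8, an amide nitrogen with one hydrogen. N8 carries the acetyl group, whose carbonyl carbon is C3, with a methyl group and an oxygen on it. What has to change? C3-C2 forms, C9-C2 breaks, N8-C3 breaks, and N8-C9 rises to a double bond. Which atoms react? You have four of them, C2, C3, N8 and C9, and at the saddle point they form a ring of four atoms. What do you get? One molecule gives two. In the first, the new C3-C2 bond makes C3 a ketone carbon and gives C2 the acetyl group beside its imine nitrogen and amino group. The second is a carbodiimide, with C9 doubly bonded to N8 and to its other nitrogen, and one hydrogen on each nitrogen. On geometries from B3LYP-D3(BJ)/def2-SVP throughout: electronic energies in the gas phase, with barriers from the minimum at the reactant end of the path. At M06-2X/def2-TZVP this step's barrier is 84.3 kcal/mol, at ωB97M-V/def2-TZVP 84.8 kcal/mol: a move by +0.5 kcal/mol. In its class, 162 steps computed alike, the same change comes to -0.3 kcal/mol in the median and to between -1.4 kcal/mol and +1.0 kcal/mol in eight of ten: this step lies inside that span. A small median move, -0.3 kcal/mol: the allowance is what to mind; for a next step of this class computed alike, add the class's median to its barrier at M06-2X/def2-TZVP and allow 1.3 kcal/mol either way for the barrier at ωB97M-V/def2-TZVP: in the class itself that held for eight of ten or more of the steps. With nothing added this step's barriers at M06-2X/def2-TZVP and at ωB97M-V/def2-TZVP lie 0.5 kcal/mol apart; once the median is added the distance is 0.8 kcal/mol (the sum: 84.0 kcal/mol): within the allowance; here the barrier at M06-2X/def2-TZVP taken as it is lies nearer than the sum. This step is one of the 162 steps counted.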